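The reactant end of this path holds two partners, and the whole change is drawn as `C[N-:2][N+:7]#[C:3]c1ccc(F)cc1.C/[CH:6]=[CH:5]\C=O>>C[N:2]1[N:7]=[C:3](c2ccc(F)cc2)[C@H:5](C=O)[C@@H:6]1C`. The step drawn here, read from left to right, is a 1,3-dipolar cycloaddition of a nitrile imine to an alkene.

The nitrile imine carries a methyl group on N2, which bears the formal negative charge. N7, with the formal positive charge, is joined to N2 and triply bonded to C3, and C3 holds the fluorophenyl ring. In the alkene, C5 and C6 share the double bond: C5 holds the aldehyde group and C6 a methyl group.

Reading across the arrow, two bonds form, C3-C5 and N2-C6, and no bond is drawn as breaking outright. C5-C6 drops to a single bond, and C3-N7 is drawn as a triple bond on the left and a double bond on the right. The product as drawn carries no formal charge on any atom and holds a five-membered ring, running N2, N7, C3, C5, C6. Two matters are open at this stage: the place of the transition state along the path, and its height.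

Two conventions apply from here on. What follows is electronic energy at B3LYP-D3(BJ)/def2-SVP in the gas phase, with each barrier counted from the complex of the two partners, wherever nothing else is named. Bond orders are Wiberg bond orders in the IAO basis and charges are IAO charges.

The atoms to watch are C3 with C5 and N2 with C6. The point at 3% of the stretch of the path in which the bonds change has an electronic energy at B3LYP-D3(BJ)/def2-SVP in the gas phase of 3.1 kcal/mol above the complex of the two partners, with 2.84 Å for C3-C5 (bond order 0.04), 2.62 Å for N2-C6 (0.08). Where in this stretch does the transition state lie? The transition state comes at 38% of the stretch of the path in which the bonds change. How high does it stand? The calculation gives a barrier that comes to 6.1 kcal/mol above the complex of the two partners, in electronic energy at B3LYP-D3(BJ)/def2-SVP in the gas phase. Beside it stands a barrier that comes to 7.6 kcal/mol above the complex of the two partners, in electronic energy at ωB97M-V/def2-TZVP//B3LYP-D3(BJ)/def2-SVP in the gas phase.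

At the transition state the reacting atoms form a ring of five atoms, and the shape is s-trans: the non-reacting carbonyl group on C5 has its oxygen on the side of its bond to C5 away from the double bond C5-C6. How far have the two forming bonds come at that point? Early or late is judged here by the bond orders: on average the two forming bonds have come 23% of their way at the transition state (early under 40%, late over 60%), which makes it early; the place on the way, in per cent of the stretch, is a second measure. Along the path the bonds change in one stage.

Past the saddle point, the same atom pairs are the ones to read, C3 with C5 and N2 with C6. The point at 49% of the stretch of the path in which the bonds change has an electronic energy at B3LYP-D3(BJ)/def2-SVP in the gas phase of 4.7 kcal/mol above the complex of the two partners, with 2.36 Å for C3-C5 (bond order 0.31), 2.06 Å for N2-C6 (0.43). The path goes on beyond the point at 49% of that stretch: the energy there is still 58.8 kcal/mol above the minimum at the product end of the path. The calculation finds a reaction energy of -54.1 kcal/mol between the minima at the two ends of the path, in electronic energy at B3LYP-D3(BJ)/def2-SVP in the gas phase.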